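`[CH2:8]=[N+:4]=[N-:9].C/[CH:1]=[CH:3]/C>>C[C@H:1]1[CH2:8][N:4]=[N:9][C@@H:3]1C`

`[CH2:8]=[N+:4]=[N-:9].C[Si](C)(C)/[CH:1]=[CH:3]/C>>C[Si](C)(C)[C@@H:1]1[CH2:8][N:4]=[N:9][C@H:3]1C`

Each of the two reactions drawn here, read from left to right, is a 1,3-dipolar cycloaddition of a diazo compound to an alkene.

Both the methyl member and the trimethylsilyl member start from one diazo compound, diazomethane, a chain of three atoms in which the methylene carbon C8 is doubly bonded to N4 and N4 is doubly bonded to N9, with a positive formal charge on N4 and a negative one on N9. Its partner in each case is an alkene with a C1-C3 double bond, one hydrogen on each of these two carbons and a methyl group on C3. Two bonds form in both reactions: C8-C1 and N9-C3. C8-N4 drops to a single bond, and C1-C3 drops to a single bond; no bond is lost outright. The one group that is changed sits directly on C1, an atom that gains a bond: in the methyl member C1 carries a methyl group, and in the trimethylsilyl member it carries a trimethylsilyl group, attached through silicon. Each product is a five-membered ring of C1, C8, N4, N9 and C3, with a double bond between the two nitrogens, a methylene group at C8, a methyl group on C3 and the varied group on C1.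

No lower barrier is named where the two lie within 1.0 kcal/mol; for either member a barrier is the height above the separated molecules; electronic energy and the level B3LYP-D3(BJ)/def2-SVP apply to every barrier here; one set of geometries, from the gas phase, serves both media.

In the gas phase, the methyl member has a barrier of 15.4 kcal/mol and the trimethylsilyl member one of 12.0 kcal/mol: the trimethylsilyl member has the lower barrier, by 3.4 kcal/mol.

In a conductor-like polarizable continuum model of toluene the calculation gives 15.9 kcal/mol for the methyl member and 12.5 kcal/mol for the trimethylsilyl member, a gap of 3.4 kcal/mol with the trimethylsilyl member as the lower.

Going from the gas phase to the conductor-like model of toluene, the barrier of the methyl member moves by +0.5 kcal/mol, that of the trimethylsilyl member by +0.5 kcal/mol: taken as the trimethylsilyl member's barrier less the methyl member's, the gap is -3.4 kcal/mol before the change and after, the same to the tenth.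

Taking the counted pairs of the class together, 121 pairs of 138 reactions, 0.5 kcal/mol is the median size of a barrier's move and 0.3 kcal/mol that of a gap's; eight of ten gaps move by 0.6 kcal/mol or less; 101 of the pairs have a gap that is called in the gas phase: in the conductor-like model of toluene the order is kept in 100 of these, turned round in none and too close to call in 1; the count takes in this pair too.

If a further pair of this class is in question, carry the gap over from the gas phase to the conductor-like model of toluene unchanged and allow 0.6 kcal/mol, which covers eight cases of ten; against a gap's 0.3 kcal/mol, a barrier's own median move is 0.5 kcal/mol: more, but not twice as much; how true the continuum model is lies outside these numbers.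

For this pair the gap's move is 0.0 kcal/mol: within the 0.6 kcal/mol that covers eight cases of ten; and the order stands: the lower barrier is the trimethylsilyl member's in the gas phase and in the conductor-like model of toluene.

How often such an estimate holds was counted on some computed cases of the class; for further cases it may hold less often.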